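The step to look at is drawn as `C=[C:4]([N:1](C)N)[CH:5](O)[C:9]#N>>C=[C:4]=[CH:5]O.C[N:1](N)[C:9]#N`. On seeing these structures the forecaster reasoned that the cyano group would pass from C5 to N1 in one concerted fragmentation. In `C=[C:4]([CH:5](O)[C:9]#N)[N:1](C)N`, C4 carries the methylene end, N1 and C5. N1 bears a methyl group and an amino group, and C5 bears the hydroxyl group and the cyano group, whose carbon is C9. N1-C9 forms, C5-C9 and N1-C4 break, and C5-C4 rises to a double bond. At the transition state the reacting atoms form a ring of four atoms: N1, C4, C5 and C9. C4 and C5 end as neighbours in the three-carbon chain of `C=C=CO`, and N1 ends bonded to C9 in `CN(N)C#N`.

The forecaster judged a four-centre shift of a cyano carbon to be electronically unfavourable unless the group could use its orthogonal pi system. It reasoned that the cyano group could do this to some extent, and that the barrier would resemble those of thermal shifts of small groups. The forecaster expected some help from the substituents. The methyl and amino groups on N1 should make it a good donor toward the cyano carbon, easing the formation of N1-C9. The hydroxyl group on C5 should lower the cost of losing C5-C9 by conjugation with the developing allene terminus. The forecaster reasoned that two stable molecules would form, so that the transition state should sit near the middle of the path. At that point C5-C9 should be stretched beyond a single bond. The forecaster assumed that nitrogen-carbon contacts tighten earlier, so that N1-C9 should be somewhat shorter.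

How high is the saddle point? Energies are given in electronic energy at ωB97M-V/def2-TZVP//B3LYP-D3(BJ)/def2-SVP in the gas phase, unless something else is named, and a barrier is counted from the minimum at the reactant end of the path. The barrier in electronic energy above the minimum at the reactant end of the path in the gas phase, always with the saddle point and the minima on both sides as optimised at B3LYP-D3(BJ)/def2-SVP, comes to 78.3 kcal/mol at B3LYP-D3(BJ)/def2-SVP, 85.9 kcal/mol at M06-2X/def2-TZVP and 84.8 kcal/mol at ωB97M-V/def2-TZVP. The blind forecast of 45.0 kcal/mol for the barrier in electronic energy above the minimum at the reactant end of the path at ωB97M-V/def2-TZVP//B3LYP-D3(BJ)/def2-SVP in the gas phase was 39.8 kcal/mol too low. The step as a whole comes with a reaction energy in electronic energy between the minima at the two ends of the path at ωB97M-V/def2-TZVP//B3LYP-D3(BJ)/def2-SVP in the gas phase that comes to 29.6 kcal/mol.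

The geometry comes next, starting with the bond that the cyano carbon leaves. The optimised structures have a C5-C9 distance of 1.49 Å at the reactant end of the path and a C5-C9 distance of 1.70 Å at the transition state. The forecast of 2.15 Å for C5-C9 was 0.45 Å too long. The new bond to the cyano carbon shows an N1-C9 distance of 1.48 Å and an N1-C9 distance of 1.33 Å at the product end of the path. The blind forecast of 1.95 Å for N1-C9 at the transition state was 0.47 Å too long. The third bond, which joins N1 to C4, shows an N1-C4 distance of 1.40 Å at the reactant end of the path and an N1-C4 distance of 2.17 Å at the transition state. The motion across the saddle point is described by a single imaginary frequency of 406i cm-1. N1-C4 makes up 55% of the stretching of the three forming and breaking bonds in the imaginary mode, and C5-C9 makes up 40% of the stretching of the three forming and breaking bonds in the imaginary mode. N1-C9 makes up 5% of the stretching of the three forming and breaking bonds in the imaginary mode.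

How far has each bond come? Bond orders are Wiberg bond orders in the IAO basis and charges are IAO charges, at B3LYP-D3(BJ)/def2-SVP. The saddle point has N1-C9 with a bond order of 0.87 at the transition state and C5-C9 with a bond order of 0.64. Beside them stand N1-C4 with a bond order of 0.32 and C5-C4 with a bond order of 1.21. N1-C9 has made 71% of its change in bond order, while C5-C9 has made 36% of its change in bond order. N1-C4 has made 70% of its change in bond order. As for the sequence, along the path C5-C9 lags behind N1-C9, and along the path N1-C4 changes before C5-C9. On average the three forming and breaking bonds stand at 59% of their change in bond order at the transition state. The blind forecast that the transition state would be central holds: the saddle point is central.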